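What the forecaster could see was the drawn structures, the bonds that change, the level, the medium and the question asked. Every number of the calculation stayed hidden from it. The reaction as drawn is `COc1ccc([NH2+:1][BH3-:6])cc1.FC[CH:9]=[O:8]>>COc1ccc([NH:1][BH2:6])cc1.FC[CH2:9][OH:8]`. As drawn, from left to right, this step is a transfer of two hydrogens from an amine borane to a carbonyl group. Partner A is `[BH3-:6][NH2+:1]c1ccc(OC)cc1`, which bears N1, H1, H6 and B6, and partner B is `[O:8]=[CH:9]CF`, which bears O8 and C9.

Read the drawing the way you would read any reaction scheme. In partner A, N1 carries a positive formal charge and B6 a negative one. N1 bears the aryl ring with its para methoxy group, H1 and one more hydrogen, and B6 bears H6 and two more hydrogens. In partner B, C9 is the aldehyde carbon, doubly bonded to O8, and the carbon next to it carries the fluorine. On the product side the former H1 sits on O8 and the former H6 on C9, so H1-N1 and B6-H6 break while H1-O8 and H6-C9 form. C9-O8 drops to a single bond, and both formal charges are gone.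

From these drawings the forecaster reasoned that the fluoromethyl group would pull electron density away from C9 and make it a better hydride acceptor. The forecaster argued that the aryl ring on N1 would make H1 more acidic and ease its move to O8. It expected the para methoxy group to keep H6 hydridic enough. The forecaster concluded that the barrier should sit somewhat below that of the parent unsubstituted system. The forecaster assumed that the hydride would move furthest and that the proton would trail it. It expected B6-H6 to be stretched appreciably at the transition state and H1-N1 to be lengthened only modestly. The forecaster judged that the transition state as a whole would be central.

Now the calculation. The path has a single stage, and its saddle point carries a single imaginary frequency of 565i cm-1. The level is ωB97M-V/def2-TZVP//B3LYP-D3(BJ)/def2-SVP in the gas phase, the energies are given in electronic energy and a barrier is counted from the separated molecules, unless something else is named. The step comes with a barrier that comes to 2.0 kcal/mol in electronic energy above the separated molecules at ωB97M-V/def2-TZVP//B3LYP-D3(BJ)/def2-SVP in the gas phase. The blind forecast of 17.0 kcal/mol for the barrier in electronic energy above the separated molecules at ωB97M-V/def2-TZVP//B3LYP-D3(BJ)/def2-SVP in the gas phase was 15.0 kcal/mol too high. The far side of the path ends at a reaction energy of -29.4 kcal/mol in electronic energy between the separate, relaxed molecules of the two sides at ωB97M-V/def2-TZVP//B3LYP-D3(BJ)/def2-SVP in the gas phase.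

Getting the reactants into shape for the crossing has a price, and each partner pays its own. Partner A takes 16.0 kcal/mol of electronic energy to distort partner A into its transition-state shape at B3LYP-D3(BJ)/def2-SVP in the gas phase. Partner B takes 12.7 kcal/mol of electronic energy to distort partner B into its transition-state shape at B3LYP-D3(BJ)/def2-SVP in the gas phase. Against that bill stands an electronic interaction energy of -34.5 kcal/mol between the two distorted partners at the transition state at B3LYP-D3(BJ)/def2-SVP in the gas phase.

Next, the geometry, starting with the two bonds that break. The optimised structures have H1-N1 at 1.03 Å at the reactant end of the path and H1-N1 at 1.11 Å at the transition state. The forecast of 1.16 Å for H1-N1 was 0.05 Å too long, which counts as a hit. On boron the same comparison gives B6-H6 at 1.23 Å at the reactant end of the path and B6-H6 at 1.36 Å at the transition state. The forecast of 1.38 Å for B6-H6 was 0.02 Å too long, which counts as a hit.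

The receiving side comes next, where O8 and C9 pick up the two hydrogens. The crossing point has H1-O8 at 1.43 Å and H6-C9 at 1.41 Å. The finished alcohol has H1-O8 at 0.97 Å at the product end of the path and H6-C9 at 1.11 Å.

Lengths alone leave open how far each bond has come, and for that a chemist wants bond orders. By bond order is meant the Wiberg bond order in the IAO basis, by charge the IAO charge, at B3LYP-D3(BJ)/def2-SVP. The bond order of H1-O8 at the transition state, 0.24, is smaller than that of H6-C9, 0.40, and the bond order of B6-H6 at the transition state, 0.53, is smaller than that of H1-N1, 0.64. Beside these stand C9-O8 with a bond order of 1.40 at the transition state and B6-N1 with a bond order of 0.87.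

Take the two migrating hydrogens in turn. For the hydrogen leaving nitrogen, H1-O8 stands at 25% of its change in bond order, and H1-N1 stands at 25% of its change in bond order. For the hydrogen leaving boron, H6-C9 stands at 42% of its change in bond order, and B6-H6 stands at 45% of its change in bond order. On average the four forming and breaking bonds stand at 34% of their change in bond order. The blind forecast that the transition state would be central does not hold: the transition state is early.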